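`C1C[N+:9]([O-:7])=[CH:6]C1.CC1(C)CC(C)(C)[C:4]1=[S:1]`

Look at what sits on the reacting atoms. The left-hand partner is a five-membered ring in which N9 carries O7. N9 has the formal positive charge, O7 has the formal negative charge, and C6 is double-bonded to N9. C6 bears one hydrogen and one ring methylene group, and the other ring neighbour of N9 is a methylene group too. In the right-hand partner, C4 is double-bonded to S1 and belongs to a four-membered ring. Both ring neighbours of C4 are quaternary carbons, each with two methyl groups, and the fourth ring atom, a methylene group, lies opposite C4.

The reaction as drawn is `C1C[N+:9]([O-:7])=[CH:6]C1.CC1(C)CC(C)(C)[C:4]1=[S:1]>>CC1(C)CC(C)(C)[C:4]12[O:7][N:9]1CCC[C@H:6]1[S:1]2`. The step drawn here, read from left to right, is a 1,3-dipolar cycloaddition of a nitrone to a thiocarbonyl group.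

Two bonds form: C6-S1 and O7-C4. C6-N9 drops to a single bond, and S1-C4 drops to a single bond. O7-N9 is drawn single on both sides. The product has a new five-membered ring made of oxygen, nitrogen, sulfur and two carbons. That ring shares one carbon with the four-membered ring and a carbon-nitrogen edge with the old five-membered ring, and the product carries no formal charges.

Now to the calculation, and two conventions come along with it. The bond orders are of Wiberg's kind, in the IAO basis. What follows is electronic energy at B3LYP-D3(BJ)/def2-SVP in the gas phase wherever nothing else is named, with each barrier counted from the complex of the two partners.

Take the pairs C6 with S1 and O7 with C4, which are the atoms to watch along the path. For these pairs, at 3% of the stretch of the path in which the bonds change the electronic energy at B3LYP-D3(BJ)/def2-SVP in the gas phase is 2.8 kcal/mol above the complex of the two partners, with C6-S1 at 2.92 Å (bond order 0.06), O7-C4 at 2.79 Å (0.06).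

Where does the transition state lie? The transition state lies at 61% of the stretch of the path in which the bonds change.

How much of their bond-order change have the two forming bonds made there? The two forming bonds have made 42% of their change in bond order at the transition state, on average: by that measure (under 40% early, over 60% late) it is central; where it lies on the way, in per cent of the stretch, is another measure.

Along the path the bonds change in one stage.

How high is the climb from the complex? The calculation gives a barrier of 8.6 kcal/mol in electronic energy above the complex of the two partners at B3LYP-D3(BJ)/def2-SVP in the gas phase. Beside it stands a barrier of 8.9 kcal/mol in electronic energy above the complex of the two partners at ωB97M-V/def2-TZVP//B3LYP-D3(BJ)/def2-SVP in the gas phase.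

At the transition state, look again at C6-S1 and O7-C4: at 61% of the stretch of the path in which the bonds change the electronic energy at B3LYP-D3(BJ)/def2-SVP in the gas phase is 8.6 kcal/mol above the complex of the two partners, with C6-S1 at 2.46 Å (bond order 0.35), O7-C4 at 1.98 Å (0.43).

The point at 61% of that stretch is not the path's end: its energy stands 19.1 kcal/mol above the minimum at the product end of the path. The step as a whole carries a reaction energy in electronic energy between the minima at the two ends of the path at B3LYP-D3(BJ)/def2-SVP in the gas phase that comes to -10.5 kcal/mol.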